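`C[BH-:8](C)[O+:3]=[CH2:4]`

Two bonds have to be dealt with here: H8-C4 must form and B8-H8 must break, in the reaction drawn as `C[BH-:8](C)[O+:3]=[CH2:4]>>C[B:8](C)[O:3][CH3:4]`. The step drawn here, read from left to right, is a hydride shift from boron to carbon in the Lewis adduct of a borane and a carbonyl compound.

The reactant is a single molecule, neutral overall, that carries two formal charges. Boron B8 has the formal negative charge and four single bonds: to two methyl groups, to H8 and to O3. Oxygen O3 has the formal positive charge and two bonds: the single bond to B8 and a double bond to C4. Carbon C4 is a methylene end, bearing two hydrogens and the double bond to O3. H8 is the one hydrogen on boron. Neither drawn structure holds a ring. B8 and C4 are both neighbours of O3, and no bond joins them directly, so H8 has to pass from one neighbour of O3 to the other.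

Across the arrow, B8-H8 breaks, the new bond H8-C4 forms, and C4-O3 drops to a single bond. B8-O3 is drawn as a single bond on both sides. The two methyl groups stay attached to boron as drawn on both sides. The product carries no formal charges: C4 is now a methyl carbon with three hydrogens, O3 holds two single bonds, and B8 has three bonds, to its two methyl groups and to O3.

Geometries from B3LYP-D3(BJ)/def2-SVP; on them electronic energies in the gas phase, barriers from the reactant at its lowest located minimum. -0.1 kcal/mol: by so much this step's barrier moves from M06-2X/def2-TZVP, 10.9 kcal/mol, to ωB97M-V/def2-TZVP, 10.8 kcal/mol. Over 120 steps of the class, computed alike, that change has a median of 0.0 kcal/mol; its middle eight tenths run from -0.3 kcal/mol to +0.4 kcal/mol: this step lies inside that span. A small median move, 0.0 kcal/mol: what counts on a next step of this class computed alike is the allowance, 0.4 kcal/mol around the barrier at M06-2X/def2-TZVP with the median added: it held in eight of ten or more of these steps. On this step itself 10.9 kcal/mol with the median added gives 10.9 kcal/mol, 0.1 kcal/mol from the 10.8 kcal/mol at ωB97M-V/def2-TZVP: within that allowance; taken as it is, the barrier at M06-2X/def2-TZVP misses that at ωB97M-V/def2-TZVP by 0.1 kcal/mol; this step is itself among the 120 steps counted.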